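At the reactant end of the path stands `C[C@H:7]1[C:4](=O)[O:8]N[C:9]1=O`, a ring of five atoms as drawn. Going round it, C7 is bonded to C4, C4 to O8, O8 to the ring nitrogen, the nitrogen to C9, and C9 back to C7. C7 carries a methyl group and a hydrogen; C4 and C9 each carry a carbonyl oxygen outside the ring. The products are `C[CH:7]=[C:4]=O` and `O=[C:9]1N[O:8]1`, and setting them against the reactant shows which bonds have to change. The ring is opened in two places: C4-O8 breaks and C7-C9 breaks. The fragment that holds C7 and C4 leaves with the methyl group, and C7-C4 rises to a double bond. The other fragment keeps O8, the nitrogen and C9, which are already linked in a chain; C9-O8 forms and closes this chain to a ring of three atoms. The reacting atoms C7, C4, O8 and C9 form a ring of four atoms at the transition state.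

The drawn structures leave several things open. Do the two ring bonds break and the new bond close in one go, or one after the other? Where on the path does the transition state lie, and what do the three bonds look like there? How high is the barrier? What remains of the old ring bonds when the bond changes have ended?

Two conventions are needed on the way: bond orders are Wiberg bond orders in the IAO basis and charges are IAO charges, and the level is B3LYP-D3(BJ)/def2-SVP in the gas phase and the energies are given in electronic energy, unless something else is named; a barrier is counted from the minimum at the reactant end of the path.

The question of sequence concerns O8, which gives up one carbon partner and takes another. In the calculation, along the path C4-O8 changes before C9-O8. As for the two old ring bonds, along the path C7-C9 lags behind C4-O8.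

The next thing to look at is the top of the energy profile, with attention to the distance from O8 to each of its two carbon partners and to the bond that still joins C7 to C9. The optimised saddle point is found here: 65% into the stretch of the path in which the bonds change, the electronic energy at B3LYP-D3(BJ)/def2-SVP in the gas phase stands at 92.2 kcal/mol above the minimum at the reactant end of the path; C9-O8 is 1.55 Å long (bond order 0.63), C7-C9 is 1.84 Å long (0.52), C4-O8 is 2.32 Å long (0.11). The climb to this point is a barrier of 92.2 kcal/mol in electronic energy above the minimum at the reactant end of the path at B3LYP-D3(BJ)/def2-SVP in the gas phase. A single-point energy on the same geometry yields a barrier of 90.0 kcal/mol in electronic energy above the minimum at the reactant end of the path at ωB97M-V/def2-TZVP//B3LYP-D3(BJ)/def2-SVP in the gas phase.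

What remains to be followed from here is the separation of the two fragments and the closing of the new small ring. The quantities to read are the length of the new carbon-oxygen bond, the two distances across the opened ring, and the energy at which the bond changes come to rest. At the end of the stretch the computed structure is this: 100% into the stretch of the path in which the bonds change, the electronic energy at B3LYP-D3(BJ)/def2-SVP in the gas phase stands at 75.2 kcal/mol above the minimum at the reactant end of the path; C9-O8 is 1.34 Å long (bond order 0.99), C7-C9 is 2.43 Å long (0.07), C4-O8 is 2.58 Å long (0.01).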